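For the step `N#Cc1ccc(C(=O)O[C@H]2C[C@@H](C(=O)N3CCSC3)[N:6](CCC[CH2:7][Br:1])C2)cc1>>N#Cc1ccc(C(=O)O[C@H]2C[C@@H](C(=O)N3CCSC3)[N+:6]3(CCC[CH2:7]3)C2)cc1.[Br-:1]`, the forecaster thought first of the charges on the right-hand side. In kind, the step is a displacement of bromide by an amine of the same chain, which closes a ring. The reactant is neutral, and the products are an ammonium ion with a formal plus charge on N6 and a bromide ion. N6-C7 forms and C7-Br1 breaks.

The forecaster reasoned that in the gas phase only the molecule itself could stabilise that separation of charge. The forecaster expected help from three features: an open primary carbon at C7, a good leaving group in bromide, and a tether that would freeze only a few rotors. The amide carbonyl and the polar ester and cyano-bearing ring should add some dipolar stabilisation, and the ring hydrogens might contact the departing bromide. Against that, N6 as a tertiary nitrogen should be harder to bring up to C7, and the neighbouring carbonyl-bearing carbon should pull electron density away from it. The four-carbon tether was thought to fall short of a straight line of attack at C7. From this balance the forecaster expected a barrier that could be reached. For the geometry, the forecaster reasoned that charge separation in the gas phase would come late, with the carbon-bromine bond strongly stretched. The forecaster thought the tight ring closure would keep the forming N6-C7 distance fairly short.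

Both energies and geometries come from a neural network potential, OrbMol v2. Gas-phase free energy (Grimme's treatment of low modes, 298 K, 1 atm) is meant, counted from the reactant-side minimum. The calculation returns a 26.4 kcal/mol barrier. The blind forecast of 23.0 kcal/mol for the barrier turned out 3.4 kcal/mol too low. The balance of the two sides comes to a reaction energy of -0.7 kcal/mol, from one end of the path to the other, the products staying together as an ion pair. The path started from one initial conformer.

Now the bonds themselves. Wiberg bond orders were taken from GFN2-xTB. The saddle point carries an N6-C7 bond order of 0.37 at the transition state and a C7-Br1 bond order of 0.51. For the nitrogen-carbon bond, the optimised structures have an N6-C7 distance of 1.52 Å at the path's end and N6-C7 at 1.99 Å at the transition state. The guess of 2.03 Å for N6-C7 turned out 0.04 Å too long. The carbon-bromine bond shows a C7-Br1 length of 1.95 Å in the path's first minimum and C7-Br1 at 2.55 Å in the transition structure. Concerning that distance, the guess of 2.52 Å for C7-Br1 was 0.03 Å too short. The potential was fitted to ωB97M-V/def2-TZVPD.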